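What has to happen to the bonds in `N=[C:1]=[N:5][CH:4](O)[CH:8]=O>>[H]/N=[C:1](\[N:5]=[CH:4]/O)[CH:8]=O`, and how far is the barrier of a step like this one corrected?

C1-C8 has to be made and C4-C8 has to be broken. In this step a carbon-carbon bond forms, a carbon-carbon bond breaks, a carbon-nitrogen single bond becomes a double bond and a carbon-nitrogen double bond becomes a single bond; the steps of its class, steps that start from one molecule, taken from two public data sets and computed anew, all share this pattern of bonds between the same elements. The class takes in which changing bonds share an atom and leaves out all else in a structure; in size the members go up to 10 non-hydrogen atoms.

Now take the reactant atom by atom. It is a carbodiimide carrying a two-carbon chain. C1 is the central carbon of the carbodiimide: it has a double bond to a terminal nitrogen, which bears one hydrogen, and a double bond to N5, and it bears no hydrogen of its own. N5 also bears no hydrogen, and its single bond leads to C4. C4 is a saturated carbon with one hydrogen, one hydroxyl group and a single bond to C8. C8 is an aldehyde carbon with one hydrogen and a double bond to oxygen, which makes it the carbon of a formyl group standing on C4.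

In the same step, C4-N5 rises to a double bond and C1-N5 drops to a single bond. At the saddle point the reacting atoms C1, N5, C4 and C8 form a ring of four atoms. The product is an open chain with N5 between C1 and C4: C1 is now an imine carbon bearing the formyl group, and C4 is an imine carbon bearing one hydrogen and the hydroxyl group.

In this class one molecule passes through the saddle point; its barriers here are measured from the minimum at the reactant end of the path, at B3LYP-D3(BJ)/def2-SVP, on that level's own geometries and harmonic frequencies, the gas ideal at 1 atm, 298.15 K. A Gibbs free energy of activation adds to the electronic barrier the changes in zero-point energy, thermal enthalpy and, times minus the temperature, entropy. This step has an electronic barrier of 70.2 kcal/mol; in free energy it stands at 69.9 kcal/mol: a correction of -0.3 kcal/mol. -2.2 kcal/mol is the median correction over 139 of the class's steps, and -4.0 kcal/mol to -0.6 kcal/mol holds four in five of them; the step told here lies over that range. With only the electronic barrier of a further step in hand: take off 2.2 kcal/mol, keep 1.8 kcal/mol as margin; at least four of five counted steps lay inside. Applied here the rule yields 68.0 kcal/mol, the calculation 69.9 kcal/mol; that leaves 1.9 kcal/mol, which is outside the margin.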